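Tell me, what happens to the atoms of this azide as it loses a nitrogen molecule, and what barrier does a calculation give for it?

Start with the groups on the atoms that react, in the reaction as drawn: `O=[C:1]([N:9]=[N+:5]=[N-:8])[C:4]1(c2ccccc2F)CC1>>[N:8]#[N:5].O=[C:1]=[N:9][C:4]1(c2ccccc2F)CC1`. The carbonyl carbon C1 carries its oxygen, the azide chain by way of N9, and the carbon C4. The step drawn here, read from left to right, is a Curtius rearrangement.

On the left stands one molecule. Its azide chain runs from N9 through N5 to N8, with a formal positive charge on N5 and a formal negative charge on N8. C4 bears no hydrogen: it holds C1, a phenyl ring with a fluorine on the ring carbon next to the point of attachment, and two methylene groups. Those two methylene groups are bonded to each other, so C4 belongs to a three-membered ring. The bonds of that ring and of the fluorophenyl group stay as drawn from left to right.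

Now the changes, all in the same step. Two bonds break: C4-C1 and N9-N5. One new bond forms: C4-N9. So C4 exchanges C1 for N9 as its partner, and it keeps its ring and its fluorophenyl group. C1-N9, drawn single on the left, rises to a double bond, and N5-N8, drawn double on the left, is triple on the right.

The right side holds two molecules. N5 and N8 leave as the nitrogen molecule, `N#N`, free of formal charges. The other product, `O=[C:1]=[N:9][C:4]1(c2ccccc2F)CC1`, is an isocyanate: C1 now has two neighbours, its oxygen and N9, with a double bond to each, and N9 bears C4.

Both barriers are electronic energies in the gas phase, counted from the reactant at its lowest located minimum, on geometries from B3LYP-D3(BJ)/def2-SVP. From M06-2X/def2-TZVP to ωB97M-V/def2-TZVP this step's barrier goes from 35.5 kcal/mol to 31.7 kcal/mol: by -3.8 kcal/mol. Eight of ten of the 203 steps of its class computed alike show a move between -4.3 kcal/mol and -3.4 kcal/mol, with a median of -3.8 kcal/mol: this step lies inside that span. A next step of this class computed alike: its barrier at M06-2X/def2-TZVP plus the class's median, give or take 0.5 kcal/mol, is what to expect at ωB97M-V/def2-TZVP: it held in eight of ten or more of these steps. For this step the sum is 31.7 kcal/mol and the barrier at ωB97M-V/def2-TZVP 31.7 kcal/mol: 0.0 kcal/mol apart, within the allowance.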